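`COC(=O)[C@@H:4]([CH3:3])[O:7][C:6](C(F)(F)F)=[O:5]>>COC(=O)[CH:4]=[CH2:3].FC(F)(F)[C:6](=[O:7])[OH:5]`

`CN(C)C(=O)[C@H:4]([CH3:3])[O:7][C:6](C(F)(F)F)=[O:5]>>CN(C)C(=O)[CH:4]=[CH2:3].FC(F)(F)[C:6](=[O:7])[OH:5]`

Read from left to right, both reactions drawn here are of one class: each is an ester pyrolysis (syn elimination of an acid from a carboxylic or carbonic ester).

What stays the same in both reactions is the trifluoroacetate part and the carbon chain that it leaves: O7 links the carbonyl carbon C6, which bears O5 and a trifluoromethyl group, to C4, and C4 carries the methyl carbon C3 with its hydrogen H3. In the 1-(methoxycarbonyl)ethyl member and the 1-(dimethylcarbamoyl)ethyl member alike, H3-O5 forms, H3-C3 breaks and C4-O7 breaks. C3-C4 rises to a double bond, O7-C6 rises to a double bond and C6-O5 drops to a single bond. The reacting atoms H3, C3, C4, O7, C6 and O5 form a ring of six atoms at the transition state. The one group that is changed stands on C4, an atom that loses a bond to oxygen: the 1-(methoxycarbonyl)ethyl member has a methyl ester group there, and the 1-(dimethylcarbamoyl)ethyl member has a dimethylamide group. Each reaction gives trifluoroacetic acid, with the former H3 on O5, and an alkene with a methylene end at C3: methyl acrylate from the 1-(methoxycarbonyl)ethyl member and dimethylacrylamide from the 1-(dimethylcarbamoyl)ethyl member.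

Gaps of 1.0 kcal/mol or less are left uncalled; the energies at both levels rest on the geometries optimised at B3LYP-D3(BJ)/def2-SVP; both members' barriers are counted from the reactant at its lowest located minimum; the kind of energy and the medium stay the same throughout: electronic energy, in the gas phase. At B3LYP-D3(BJ)/def2-SVP one finds a barrier of 45.4 kcal/mol for the 1-(methoxycarbonyl)ethyl member and of 42.6 kcal/mol for the 1-(dimethylcarbamoyl)ethyl member, a gap of 2.8 kcal/mol with the 1-(dimethylcarbamoyl)ethyl member as the lower. For the 1-(methoxycarbonyl)ethyl member the barrier at B3LYP-D3(BJ)/def2-TZVP is 45.1 kcal/mol, for the 1-(dimethylcarbamoyl)ethyl member it is 41.1 kcal/mol; the gap is 4.0 kcal/mol, and the lower barrier is the 1-(dimethylcarbamoyl)ethyl member's. The barriers move by -0.3 kcal/mol for the 1-(methoxycarbonyl)ethyl member and by -1.5 kcal/mol for the 1-(dimethylcarbamoyl)ethyl member between B3LYP-D3(BJ)/def2-SVP and B3LYP-D3(BJ)/def2-TZVP; the gap between the two, counted as the 1-(dimethylcarbamoyl)ethyl member's barrier less the 1-(methoxycarbonyl)ethyl member's, changes from -2.8 kcal/mol to -4.0 kcal/mol, by 1.2 kcal/mol. Taking the counted pairs of the class together, 157 pairs of 169 reactions, by size, the median move is 1.2 kcal/mol for a barrier and 0.5 kcal/mol for a gap, and eight gaps of ten move by 1.2 kcal/mol or less; the order that is called at B3LYP-D3(BJ)/def2-SVP, in 105 pairs, stands at B3LYP-D3(BJ)/def2-TZVP in 94, is turned round in none and is too close to call in 11; the count takes in this pair too. Should a further pair of this class come up, the estimate of the gap at B3LYP-D3(BJ)/def2-TZVP is the gap at B3LYP-D3(BJ)/def2-SVP, to within 1.2 kcal/mol in eight cases of ten; a single barrier is another matter: its median move, 1.2 kcal/mol, is at least twice the gap's, 0.5 kcal/mol; how true either level is lies outside these numbers. This pair's gap moves by 1.2 kcal/mol, within the allowance of 1.2 kcal/mol; and the order stands: the lower barrier is the 1-(dimethylcarbamoyl)ethyl member's at B3LYP-D3(BJ)/def2-SVP and at B3LYP-D3(BJ)/def2-TZVP.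

How often such an estimate holds was counted on some computed cases of the class; for further cases it may hold less often.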